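`C[Si](C)(C)[C:4]([CH2:7][SiH:2](C)C)=[O:9]>>C[Si](C)(C)[C:4](=[CH2:7])[O:9][SiH:2](C)C`

`C[SiH:2](C)[CH2:7][C:4](c1cc(F)cc(F)c1)=[O:9]>>C[SiH:2](C)[O:9][C:4](c1cc(F)cc(F)c1)=[CH2:7]`

The pair shown is made of two reactions of a single class: from left to right as drawn, a 1,3-shift of a silyl group from carbon to oxygen each time.

The one change between the two reactions is the group on C4: the trimethylsilyl member carries a trimethylsilyl group there, and the 3,5-difluorophenyl member carries a 3,5-difluorophenyl group. The left-hand side of each reaction is a carbonyl compound, with O9 and the methylene carbon C7 both on C4 and a dimethylsilyl group, through its silicon Si2, on C7. The right-hand side of each is an alkene, with C7 as a methylene end on C4 and the dimethylsilyl group on O9. The right-hand side has a new bond, Si2-O9, and Si2-C7 is lost. C4-O9 drops to a single bond, and C7-C4 rises to a double bond. On both sides the changed group is bonded directly to C4, an atom whose bonds change. C7 and O9 are next to that atom, and Si2 is bonded to one of these two on each side. In the trimethylsilyl member, the atom on C4 is the group's own silicon, a different atom from Si2. In the 3,5-difluorophenyl member, it is a ring carbon. The two fluorine atoms sit further off on that ring.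

A difference of 1.0 kcal/mol or less is too close to call; above that, the lower reaction energy is the more negative or less positive one; the four numbers rest on the structures optimised in the gas phase; either member's reaction energy is a difference between the reactant and the product, each at its lowest located minimum: right-hand side less left-hand side; the four reaction energies are electronic energies, computed at B3LYP-D3(BJ)/def2-SVP.

Taken in the gas phase, the reaction energy is -11.3 kcal/mol in the trimethylsilyl member's case and -7.3 kcal/mol in the 3,5-difluorophenyl member's: the trimethylsilyl member is lower in reaction energy by 4.0 kcal/mol.

The trimethylsilyl member's reaction energy in a conductor-like polarizable continuum model of acetonitrile amounts to -9.1 kcal/mol, the 3,5-difluorophenyl member's to -5.4 kcal/mol; the difference comes to 3.7 kcal/mol, and the lower value belongs to the trimethylsilyl member.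

On paper, the 3,5-difluorophenyl member's reaction forwards and the trimethylsilyl member's backwards add up to an exchange, whose energy is the 3,5-difluorophenyl member's reaction energy less the trimethylsilyl member's.

The trimethylsilyl member's reaction energy shifts by +2.2 kcal/mol between the gas phase and the conductor-like model of acetonitrile; the 3,5-difluorophenyl member's shifts by +1.9 kcal/mol; the difference reads +4.0 kcal/mol in the gas phase and +3.7 kcal/mol in the conductor-like model of acetonitrile and so changes by 0.3 kcal/mol.

From 185 reactions of this class 196 pairs were formed and counted: a reaction energy shifts by 1.9 kcal/mol in the median, a difference by 0.4 kcal/mol (sizes only); eight in ten differences change by 0.7 kcal/mol at most; for the 145 pairs that can be ranked in the gas phase, the ranking in the conductor-like model of acetonitrile is the same in 135, reversed in none and too close to call in 10; this pair is part of that count.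

For one more pair from the class, take the difference in the conductor-like model of acetonitrile to be its value in the gas phase: within 0.7 kcal/mol of that value eight times out of ten; the ranking is kept in 135 of 145 ranked pairs; for a single reaction energy the median shift is 1.9 kcal/mol, two times the difference's 0.4 kcal/mol or more; the accuracy of the continuum model is not what these counts test.

This pair's own difference changes by 0.3 kcal/mol between the two settings, within the rule's 0.7 kcal/mol; the ranking is the same both times: the trimethylsilyl member lies lower in the gas phase and in the conductor-like model of acetonitrile.

How often such an estimate holds was counted on some computed cases of the class; for further cases it may hold less often.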